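How does this nitrile sulfide add across the alkyne, and how high is the barrier for that step?

Take the drawing as it stands: `Clc1ccc([C:9]#[N+:6][S-:4])cc1.c1csc([C:2]#[CH:8])c1>>Clc1ccc(-[c:9]2[n:6][s:4][cH:8][c:2]2-c2cccs2)cc1`. Begin on the left with the nitrile sulfide. C9 carries a chlorophenyl ring, with the chlorine para to C9, and a triple bond ties C9 to N6. N6 bears a formal plus charge. S4 is bonded to N6 alone and bears a formal minus charge. That gives a chain of three atoms, with the aryl group at the carbon end and a bare sulfur at the other.

Now the partner. The alkyne has two carbons, C2 and C8. C2 carries a thienyl ring, attached through the ring carbon next to the thiophene sulfur, and that sulfur is a different atom from S4. C8 carries only a hydrogen.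

Next, compare the two sides of the arrow. The product holds a new five-membered ring, an isothiazole, and it carries no formal charge. Walk round that ring: C9, N6, S4, C8, C2, and back to C9. Two bonds form. C9-C2 joins the carbon bearing the chlorophenyl ring to the carbon bearing the thienyl ring, and S4-C8 joins the sulfur end of the chain to the alkyne carbon with the hydrogen. C9-N6 and C2-C8, both triple as drawn on the left, drop in bond order. N6 stays bonded to S4, and C8 keeps its hydrogen.

No structure was relaxed in a solvent: each number there rests on single points at the gas-phase geometries and is set against the gas phase; energies are electronic, at B3LYP-D3(BJ)/def2-SVP, the barrier counted from the complex of the two partners; 0.5 kcal/mol or less counts as about the same. For this step the calculation finds a barrier of 17.1 kcal/mol in the gas phase. For acetonitrile, the conductor-like model raises the barrier by 1.2 kcal/mol; SMD raises it by 1.2 kcal/mol. For toluene, the conductor-like model raises the barrier by 0.6 kcal/mol; SMD raises it by 1.0 kcal/mol. C9 and C2 are the two carbons of the new ring that bear an aryl group in the product. In the conductor-like model the barrier comes out 0.6 kcal/mol higher in acetonitrile than in toluene. C8 is the one atom of the new ring that bears a hydrogen. By charge is meant the IAO charge. The labelled atoms are C9, N6 and S4 of the nitrile sulfide and C2 and C8 of the alkyne: C9-C2 and S4-C8 form between them, and C9-N6 and C2-C8 drop in bond order. Signs aside, the labelled atoms bear 0.11 e more charge at the transition state than at the reactant end of the path. In every 100 steps computed alike whose labelled atoms bear over 0.10 e more charge, signs aside, at the transition state, acetonitrile in the conductor-like model lowers the barrier in 62, raises it in 17 and leaves it about the same in 21: this step belongs to the 17 with the higher barrier; in SMD acetonitrile raises this step's barrier.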